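`FC(F)(F)[C:6]#[N+:1][O-:8].c1coc([C:9]#[N:4])n1`

Which bonds have to be made and broken at C6, N1, O8, C9 and N4 in `FC(F)(F)[C:6]#[N+:1][O-:8].c1coc([C:9]#[N:4])n1>>FC(F)(F)[c:6]1[n:1][o:8][c:9](-c2ncco2)[n:4]1`?

The step drawn here, read from left to right, is a 1,3-dipolar cycloaddition of a nitrile oxide to a cyano group.

Two new bonds have to be made: C6-N4 forms between the carbon of the nitrile oxide and the nitrogen of the cyano group, and O8-C9 forms between the oxygen of the nitrile oxide and the carbon of the cyano group. No pair of atoms loses its connection outright; what is given up is one bond from each of two triple bonds. C6-N1, a triple bond in `[O-:8][N+:1]#[C:6]C(F)(F)F`, drops to a double bond in a Kekulé drawing of `FC(F)(F)[c:6]1[n:1][o:8][c:9](-c2ncco2)[n:4]1`. N4-C9, the triple bond of the cyano group in `[N:4]#[C:9]c1ncco1`, drops to a double bond in that drawing too. The nitrile oxide is a neutral molecule with separated formal charges, a plus on N1 and a minus on O8, and the product carries no formal charge on either atom. C6 bears the trifluoromethyl group. The cyano partner is an oxazole, a five-membered ring holding one oxygen and one nitrogen, with the cyano group on the ring carbon between those two atoms. The product is one molecule with two five-membered rings: the new oxadiazole ring runs C6, N1, O8, C9, N4, and the oxazole ring stands on C9.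

Geometries, harmonic frequencies and energies are all computed at B3LYP-D3(BJ)/def2-SVP in the gas phase; a reaction energy here is the product side's energy less the reactant side's, taken between the separate, relaxed molecules of the two sides; the class is one in which two molecules become one; each species counts as an ideal gas at 1 atm, 298.15 K. In electronic energy the reaction energy is -59.6 kcal/mol, in free energy -41.7 kcal/mol: this step's correction comes to +17.9 kcal/mol. The entropy term alone comes to +15.3 kcal/mol: the product is one molecule where two moved and turned freely, and that motion is now vibration; the remaining +2.6 kcal/mol of the correction comes from zero-point energy and thermal enthalpy. Class aside, over 22,021 computed steps in which two molecules become one, none larger than 28 non-hydrogen atoms, around a median of +18.1 kcal/mol, four in five of the corrections lie from +16.1 kcal/mol to +19.7 kcal/mol; a step of an unknown class can go by this: add 18.1 kcal/mol to its electronic reaction energy, give or take 2.0 kcal/mol. That count is mostly of cycloadditions, though, and a whole class of any kind can lie outside its margin, often at about 15 kcal/mol. +17.4 kcal/mol is the median correction of 66 counted steps of this one class; four in five of them lie from +16.2 kcal/mol to +18.4 kcal/mol; this step lies inside that range. The reaction energy in free energy of a further step of this class is estimated by its electronic reaction energy plus 17.4 kcal/mol, the margin being 1.2 kcal/mol (how far that range reaches from its median); the two margins come from how far the corrections scatter; the error of the level itself is in neither. Here the rule by the count of molecules yields -41.5 kcal/mol and the calculation -41.7 kcal/mol: a gap of 0.2 kcal/mol, inside that rule's margin of 2.0 kcal/mol. With the class's median instead, -59.6 kcal/mol plus 17.4 kcal/mol makes -42.2 kcal/mol, 0.5 kcal/mol away from the computed -41.7 kcal/mol, inside the class's margin of 1.2 kcal/mol; on this step the rule by the count of molecules is the closer of the two.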